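`C[C@@:1]12CC[C@@H:4]([CH:7]=[N:6]1)[N:2]=[N:8]2>>C[C:1]1=[N:6][CH:7]=[CH:4]CC1.[N:2]#[N:8]`

`CNC(=O)[C@@H]1C[C@H:4]2[CH:7]=[N:6][C@:1]1(C)[N:8]=[N:2]2>>CNC(=O)[C@@H]1C[CH:4]=[CH:7][N:6]=[C:1]1C.[N:2]#[N:8]`

The two reactions drawn here belong to one class: read from left to right, each is a retro-Diels-Alder loss of dinitrogen from the bridged adduct of an azine and an alkene or allene.

The reacting core is common to the hydrogen member and the methylcarbamoyl member. Each reactant is a bicycle with C1 and C4 as its bridgeheads; C1 carries a methyl group and C4 a hydrogen. Three two-atom bridges link them: the azo unit of N8 and N2, the imine unit of N6 and C7, and a saturated two-carbon bridge. In each reaction C1-N8 and N2-C4 break, and no bond forms between atoms that were separate in the reactant. N2 and N8 leave as dinitrogen, their double bond becoming a triple bond. In the ring left behind, C1-N6 rises to a double bond, C7-N6 drops to a single bond, and C4-C7 rises to a double bond. This product is a six-membered ring of C1, N6, C7, C4 and the two saturated carbons, with the methyl group on C1.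

The one change lies in the saturated bridge. In the hydrogen member, both of its carbons are methylene groups. In the methylcarbamoyl member, the bridge carbon bonded directly to C1 carries a methylcarbamoyl group in place of one hydrogen. The group thus stands next to a reacting atom, on a carbon that keeps all its bonds, and it remains there in the ring product.

All barriers here are electronic energies in the gas phase; both members' barriers are counted from the reactant at its lowest located minimum; one set of geometries, from B3LYP-D3(BJ)/def2-SVP, serves both levels; two barriers that lie 1.0 kcal/mol or less apart count as too close to call.

The hydrogen member comes to a barrier of 6.8 kcal/mol at B3LYP/def2-SVP, the methylcarbamoyl member to one of 8.1 kcal/mol, a gap of 1.3 kcal/mol with the hydrogen member as the lower.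

The hydrogen member's barrier stands at 7.1 kcal/mol and the methylcarbamoyl member's at 8.4 kcal/mol at B3LYP-D3(BJ)/def2-SVP; the gap is 1.3 kcal/mol, and the lower barrier is the hydrogen member's.

The hydrogen member's barrier moves by +0.3 kcal/mol from B3LYP/def2-SVP to B3LYP-D3(BJ)/def2-SVP, the methylcarbamoyl member's by +0.3 kcal/mol: taken as the methylcarbamoyl member's barrier less the hydrogen member's, the gap is +1.3 kcal/mol before the change and after, the same to the tenth.

Over 416 counted pairs, made of 385 reactions of this class, the median size of a barrier's move is 0.3 kcal/mol, that of a gap's move 0.1 kcal/mol; 0.3 kcal/mol or less is the move of eight gaps in ten; the order that is called at B3LYP/def2-SVP, in 70 pairs, stands at B3LYP-D3(BJ)/def2-SVP in 51, is turned round in none and is too close to call in 19; this pair is one of those counted.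

When a further pair of the class is taken up, the gap at B3LYP-D3(BJ)/def2-SVP is usually found within 0.3 kcal/mol of the gap at B3LYP/def2-SVP; a single barrier is another matter: its median move, 0.3 kcal/mol, is at least twice the gap's, 0.1 kcal/mol; the 0.3 kcal/mol comes from the spread of the gaps' moves and says nothing of the error of either level.

The gap of this pair moves by 0.0 kcal/mol, which lies within the 0.3 kcal/mol that covers eight cases of ten; the pair's order holds: the hydrogen member has the lower barrier at B3LYP/def2-SVP and at B3LYP-D3(BJ)/def2-SVP.

How often such an estimate holds was counted on some computed cases of the class; for further cases it may hold less often.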